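Let us put the step on the board and look at what sits where: `C[Si](C)(C)O[C:5](=[CH2:7])[O:2][CH2:3]/[CH:9]=[CH:1]/Br>>C[Si](C)(C)O[C:5]([CH2:7][C@@H:1](Br)[CH:9]=[CH2:3])=[O:2]`. C5 carries the trimethylsilyloxy group and O2, and its double bond runs out to the methylene end C7. From O2 the chain goes to the methylene C3, then to C9, then to C1, and C1 bears the bromine. The second double bond lies between C9 and C1.

As drawn, from left to right, this step is a Claisen-type [3,3]-sigmatropic rearrangement of an allyl vinyl or allyl aryl ether, sulfide or amine.

Reading across the drawing, C7-C1 forms and O2-C3 breaks. C5-O2 rises to a double bond, and so does C3-C9. C7-C5 drops to a single bond, and C9-C1 drops to a single bond. The reacting atoms C7, C5, O2, C3, C9 and C1 form a ring of six atoms, and the saddle point we are asking about is a boat.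

What should this cost us? The forecaster reasoned that the trimethylsilyloxy group would donate into the double bond and make C7 nucleophilic. The forecaster expected that donation to speed the rearrangement. It thought the bromine on C1 would be neither strongly helpful nor harmful. The forecaster expected the boat to carry extra eclipsing and to lie above the chair. For the overall energy, the forecaster reasoned that trading a carbon-oxygen single bond and a carbon-carbon double bond for a carbon-carbon single bond and a carbon-oxygen double bond would be strongly favourable. It expected the bromine's move from a doubly bonded carbon to a saturated allylic one to give a little of that back.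

Now we turn to the calculation. Here the level is ωB97M-V/def2-TZVP//B3LYP-D3(BJ)/def2-SVP in the gas phase, energies are told in electronic energy and a barrier is measured from the reactant at its lowest located minimum, save where something else is named. The climb to the saddle point comes out as a barrier of 28.6 kcal/mol at ωB97M-V/def2-TZVP//B3LYP-D3(BJ)/def2-SVP in the gas phase, in electronic energy, above the reactant at its lowest located minimum. The blind forecast of 27.0 kcal/mol for the barrier in electronic energy above the reactant at its lowest located minimum at ωB97M-V/def2-TZVP//B3LYP-D3(BJ)/def2-SVP in the gas phase came out 1.6 kcal/mol too low, which counts as a hit.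

We now walk along the levels. On the geometries optimised at B3LYP-D3(BJ)/def2-SVP, the saddle point's and those of the minima on both sides, the barrier in electronic energy above the reactant at its lowest located minimum in the gas phase comes to 23.0 kcal/mol at B3LYP-D3(BJ)/def2-SVP, 21.3 kcal/mol at B3LYP-D3(BJ)/def2-TZVP, 26.4 kcal/mol at PBE0-D3(BJ)/def2-SVP and 28.6 kcal/mol at ωB97M-V/def2-TZVP. Set against the level of the geometries, going from B3LYP-D3(BJ)/def2-SVP to B3LYP-D3(BJ)/def2-TZVP//B3LYP-D3(BJ)/def2-SVP, in electronic energy in the gas phase, lowers the barrier, counted from the reactant at its lowest located minimum, by 1.7 kcal/mol. In the second comparison, going from B3LYP-D3(BJ)/def2-SVP to PBE0-D3(BJ)/def2-SVP//B3LYP-D3(BJ)/def2-SVP, in electronic energy in the gas phase, raises the barrier, counted from the reactant at its lowest located minimum, by 3.4 kcal/mol.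

That leaves the place where the step leads. The step has a reaction energy of -35.6 kcal/mol at ωB97M-V/def2-TZVP//B3LYP-D3(BJ)/def2-SVP in the gas phase, in electronic energy, between the minima at the two ends of the path. The calculation gives a reaction energy of -36.0 kcal/mol at B3LYP-D3(BJ)/def2-SVP in the gas phase, in electronic energy, between the minima at the two ends of the path. The step also has a reaction energy of -35.3 kcal/mol at ωB97M-V/def2-TZVP//B3LYP-D3(BJ)/def2-SVP in the gas phase, in electronic energy, between the reactant and the product, each at its lowest located minimum. The blind forecast of -17.0 kcal/mol for the reaction energy in electronic energy between the reactant and the product, each at its lowest located minimum at ωB97M-V/def2-TZVP//B3LYP-D3(BJ)/def2-SVP in the gas phase came out 18.3 kcal/mol too high.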